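In `COC(OC)/C(C)=[C:9]1/[CH2:8][C:3](=O)[O:6]1>>COC(OC)C(C)=[C:9]=[CH2:8].O=[C:3]=[O:6]`, what becomes of C8-C3 and O6-C9, and how far is the barrier of this step corrected?

The step drawn here, read from left to right, is a loss of carbon dioxide from a 4-alkylidene beta-lactone to an allene.

Two bonds have to break, C8-C3 and O6-C9, and no bond joins atoms that were apart. Both belong to the four-membered ring of the reactant, which runs C9, C8, C3, O6 and back to C9. C3 is a carbonyl carbon: it bears its exocyclic oxygen by a double bond and is linked to the methylene carbon C8 and to the ring oxygen O6. O6 joins C3 to C9. C9 carries no hydrogen; it stands in the ring and holds an exocyclic double bond to a carbon that bears a methyl group and a dimethoxymethyl group. In the products, C8-C9 rises to a double bond, and C9 is now the middle carbon of an allene with a methylene end at C8. C3-O6 rises to a double bond, and C3, now bonded to its two oxygens alone, stands as carbon dioxide.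

One level throughout, B3LYP-D3(BJ)/def2-SVP, gas phase, geometries and harmonic frequencies included; in this class one molecule passes through the saddle point; each barrier is taken from the reactant at its lowest located minimum. At absolute zero the vibrations still hold energy, the zero-point energy; its change up to the saddle point corrects the electronic barrier. -2.6 kcal/mol: that is the correction of this step, whose barrier is 47.2 kcal/mol in electronic energy and 44.6 kcal/mol with zero-point energy. 60 of this class's steps give a median correction of -3.0 kcal/mol; their middle four fifths span -3.3 kcal/mol to -2.7 kcal/mol; the step told here lies over that range. The rule to carry over: electronic barrier less 3.0 kcal/mol gives the barrier with zero-point energy, within 0.3 kcal/mol for at least four in five counted steps. 47.2 kcal/mol less 3.0 kcal/mol leaves 44.2 kcal/mol; computed: 44.6 kcal/mol; the gap, 0.4 kcal/mol, lies outside the margin.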